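`C[N:9](C)CC1CC1.C=C[CH2:2][Cl:5]`

Start with the bonds: N9-C2 and C2-Cl5 are the two that change in `C[N:9](C)CC1CC1.C=C[CH2:2][Cl:5]>>C=C[CH2:2][N+:9](C)(C)CC1CC1.[Cl-:5]`. N9-C2 forms. C2-Cl5 breaks. As drawn, from left to right, this step is a Menshutkin reaction (an amine with an alkyl halide).

I read the left side. N9 carries two methyl groups and a methylene that leads to a ring. That ring has three carbon atoms. N9 has three bonds to carbon and no formal charge. C2 is a methylene with Cl5 on one side and a vinyl group on the other.

Now the right side. N9 has four bonds to carbon: two methyl groups, the ring-bearing methylene and C2. It carries a formal plus charge. Cl5 stands alone as chloride, with a formal minus charge. Two neutral molecules go in, and one cation and one anion come out. The ring is drawn the same on both sides. The double bond next to C2 is drawn the same on both sides as well. That settles the bookkeeping: one bond made, one bond broken, both at C2.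

I need energies now, and I fix the conventions. Barriers are counted from the complex of the two partners; the geometries were optimised in that medium too; unless something else is named they are given in electronic energy, in a conductor-like polarizable continuum model of acetonitrile, at B3LYP-D3(BJ)/ma-def2-SVP (with p functions on hydrogen). For the bonds, by bond order is meant the Wiberg bond order in the IAO basis, by charge the IAO charge. Along the path the bonds change in one stage.

I walk forward from the reactant end and watch the distances N9-C2 and C2-Cl5. 24% into the stretch of the path in which the bonds change, the electronic energy at B3LYP-D3(BJ)/ma-def2-SVP (with p functions on hydrogen) in a conductor-like polarizable continuum model of acetonitrile stands at 4.8 kcal/mol above the complex of the two partners; N9-C2 is 2.50 Å long (bond order 0.15), C2-Cl5 is 2.19 Å long (0.60).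

Where does the transition state lie? The transition state lies at 31% of the stretch of the path in which the bonds change.

How high is it? The calculation returns a barrier of 5.1 kcal/mol in electronic energy above the complex of the two partners at B3LYP-D3(BJ)/ma-def2-SVP (with p functions on hydrogen) in a conductor-like polarizable continuum model of acetonitrile. Beside it I set a barrier of 12.6 kcal/mol in electronic energy above the complex of the two partners at ωB97M-V/def2-TZVP//B3LYP-D3(BJ)/ma-def2-SVP (with p functions on hydrogen) in a conductor-like polarizable continuum model of acetonitrile.

How far have the bond changes come there? Judged by how far the bond changes have come, the transition state is early.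

I keep walking and check N9-C2 and C2-Cl5 again. 97% into the stretch of the path in which the bonds change, the electronic energy at B3LYP-D3(BJ)/ma-def2-SVP (with p functions on hydrogen) in a conductor-like polarizable continuum model of acetonitrile stands at 17.4 kcal/mol below the complex of the two partners; N9-C2 is 1.69 Å long (bond order 0.81), C2-Cl5 is 2.93 Å long (0.04). At 97% of that stretch the path is not yet at its end: the energy there lies 11.5 kcal/mol above the minimum at the product end of the path. The calculation gives a -28.9 kcal/mol reaction energy in electronic energy between the minima at the two ends of the path at B3LYP-D3(BJ)/ma-def2-SVP (with p functions on hydrogen) in a conductor-like polarizable continuum model of acetonitrile.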